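Let us look at what is on the board. For the 3-fluorophenyl member we draw `[CH:2]#[N+:4][CH2-:3].Fc1cccc([C:8]#[CH:5])c1>>Fc1cccc([C:8]2=[CH:5][CH:2]=[N:4][CH2:3]2)c1`, and for the dimethoxymethyl member `[CH:2]#[N+:4][CH2-:3].COC(OC)[C:8]#[CH:5]>>COC(OC)[C:8]1=[CH:5][CH:2]=[N:4][CH2:3]1`. The partner `[CH:2]#[N+:4][CH2-:3]` is the same in both: C2 carries one hydrogen and C3 carries two. The alkynes are `[CH:5]#[C:8]c1cccc(F)c1` and `[CH:5]#[C:8]C(OC)OC`. Each has a bare hydrogen on C5, and the one thing we have changed is the group on C8. That group stands right on a reacting atom. C8 takes the new bond to C3, and C5 takes the new bond to C2. In the 3-fluorophenyl member C8 holds a ring carbon, with the fluorine meta to it; in the dimethoxymethyl member C8 holds a tetrahedral carbon bearing two methoxy groups. C5-C8 and C2-N4 are each drawn triple on the left and double on the right.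

What would one expect from these drawings alone? The forecaster reasoned that the barrier would depend on how well the alkyne accepts electron density. It reasoned that a ring on C8 would lower the alkyne's empty orbital through conjugation. The forecaster thought that the meta fluorine would sharpen that acceptor character. The tetrahedral carbon of the dimethoxymethyl group was thought to offer no pi system for such conjugation. The forecaster concluded that the 3-fluorophenyl member would have the lower barrier, by a noticeable gap.

Energies are given in electronic energy at ωB97M-V/def2-TZVP//B3LYP-D3(BJ)/def2-SVP in the gas phase, unless something else is named, and a barrier is counted from the separated molecules. On the ranking of the two members, the blind forecast that the 3-fluorophenyl member would have the lower barrier does not hold: the barrier in electronic energy above the separated molecules at ωB97M-V/def2-TZVP//B3LYP-D3(BJ)/def2-SVP in the gas phase for the 3-fluorophenyl member, 8.3 kcal/mol, is higher than that for the dimethoxymethyl member, 6.3 kcal/mol. The blind forecast of 2.5 kcal/mol for the gap by which the 3-fluorophenyl member would lie below the other, both barriers taken in electronic energy above the separated molecules at ωB97M-V/def2-TZVP//B3LYP-D3(BJ)/def2-SVP in the gas phase, came out 4.5 kcal/mol too large. We keep one difference on the board for what comes next: the barrier in electronic energy above the separated molecules at ωB97M-V/def2-TZVP//B3LYP-D3(BJ)/def2-SVP in the gas phase of the 3-fluorophenyl member lies 2.0 kcal/mol above that of the dimethoxymethyl member.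

Now we go to the transition states and ask the same questions of each. Bond orders are Wiberg bond orders in the IAO basis, at B3LYP-D3(BJ)/def2-SVP. Where on the path do they stand? The transition state is early in both members. The group sits on C8, and the bond to ask about is C3-C8. Then comes C2-C5, at the other alkyne carbon. The two members are about the same in the mean share of their change in bond order that the two forming bonds have made, the share of its change in bond order that C2-C5 has made and the share of its change in bond order that C3-C8 has made, all at the transition state. Inside the dimethoxymethyl member we can set the two bonds against each other: at the transition state of the dimethoxymethyl member, C2-C5 and C3-C8 are about equally far along. The evenness of the two bond changes is the next thing we write down. The synchronicity at the transition state of the dimethoxymethyl member, 0.99, is larger than that at the transition state of the 3-fluorophenyl member, 0.83.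

The step then ends at the products, each with its new ring and with C5-C8 drawn double. For that end of the path, the reaction energy in electronic energy between the separate, relaxed molecules of the two sides at ωB97M-V/def2-TZVP//B3LYP-D3(BJ)/def2-SVP in the gas phase for the dimethoxymethyl member, -98.6 kcal/mol, is lower than that for the 3-fluorophenyl member, -96.1 kcal/mol. We end on a second pair of barriers: the barrier in electronic energy above the separated molecules at B3LYP-D3(BJ)/def2-SVP in the gas phase for the 3-fluorophenyl member, 5.4 kcal/mol, is higher than that for the dimethoxymethyl member, 3.5 kcal/mol.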